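On seeing `C=[CH:1][CH2:2]/[C:5](N)=[N:8]/C` next to `C=[CH:1][N:8](C)[C:5](=[CH2:2])N`, the forecaster thought of a vinyl group that wanders from carbon to nitrogen. The drawn structures say what has to happen. C1, the inner carbon of the vinyl group, is bonded to the methylene carbon C2 in the reactant and to the methylated nitrogen N8 in the product. C1-N8 forms and C2-C1 breaks. C5, which carries the amino group, stays bonded to both C2 and N8. C2-C5 rises to a double bond, and C5-N8 drops to a single bond. The reacting atoms C1, C2, C5 and N8 close a ring of four atoms at the transition state.

How high should the climb be? The forecaster reasoned that a shift through so small a ring would be difficult, since the migrating carbon would have to bridge two atoms that are not bonded to each other. It reasoned further that the framework around C5 would be distorted at the crossing point. The forecaster thought that the amino group and the vinyl group would each give some relief. It expected a barrier above that of ordinary rearrangements of this family all the same.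

Where on the path should the saddle point lie? The forecaster judged the bond to be broken and the bond to be made to be of like strength, and it assumed that the driving force would not count for much. It therefore expected a transition state midway between the two ends.

How long should the two partial bonds be? The forecaster pictured the vinyl fragment as partly detached, so both contacts were expected to be stretched and close to each other in length. It expected C2-C1 to be the somewhat longer of the two.

Now to the geometry of the optimised saddle point. The new contact comes out as a C1-N8 distance of 1.56 Å at the transition state, against a C1-N8 distance of 1.39 Å at the product end of the path. The blind forecast of 2.00 Å for C1-N8 at the transition state is 0.44 Å longer than the calculated value.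

The bond that is given up starts with a C2-C1 distance of 1.50 Å at the reactant end of the path, and the saddle point shows a C2-C1 distance of 1.82 Å at the transition state. On this second length, the forecast of 2.10 Å for C2-C1 is 0.28 Å longer than the calculated value.

How far have the bonds come at that point? A convention is needed here: charges are IAO charges and bond orders are Wiberg bond orders in the IAO basis, at B3LYP-D3(BJ)/def2-SVP. The computed values are a C1-N8 bond order of 0.78 at the transition state and a C2-C1 bond order of 0.67. Counted as progress, C1-N8 stands at 68% of its change in bond order, while C2-C1 stands at 35% of its change in bond order. In the calculation, the two forming and breaking bonds have made 52% of their change in bond order on average. As to the place of the saddle point on the path, the blind forecast that the transition state would be central holds: the transition state is central.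

The charges can be followed on the same three atoms. N8 carries -0.37 e on N8 at the reactant end of the path and -0.12 e on N8 at the transition state. C2 goes from -0.26 e on C2 at the reactant end of the path to -0.40 e on C2 at the transition state, and C1 from -0.10 e on C1 at the reactant end of the path to 0.02 e on C1 at the transition state.

What remains is the energy. For all that comes next, energies are given in electronic energy at ωB97M-V/def2-TZVP//B3LYP-D3(BJ)/def2-SVP in the gas phase, unless something else is named, and a barrier is counted from the minimum at the reactant end of the path. The two minima are separated by a 7.7 kcal/mol reaction energy in electronic energy between the minima at the two ends of the path at ωB97M-V/def2-TZVP//B3LYP-D3(BJ)/def2-SVP in the gas phase. Two other functionals were tried on the same geometries: one yields a barrier of 63.6 kcal/mol in electronic energy above the minimum at the reactant end of the path at B3LYP-D3(BJ)/def2-SVP in the gas phase. The other yields a barrier of 66.1 kcal/mol in electronic energy above the minimum at the reactant end of the path at M06-2X/def2-TZVP//B3LYP-D3(BJ)/def2-SVP in the gas phase. The reference calculation arrives at a barrier of 65.8 kcal/mol in electronic energy above the minimum at the reactant end of the path at ωB97M-V/def2-TZVP//B3LYP-D3(BJ)/def2-SVP in the gas phase. The blind forecast of 45.0 kcal/mol for the barrier in electronic energy above the minimum at the reactant end of the path at ωB97M-V/def2-TZVP//B3LYP-D3(BJ)/def2-SVP in the gas phase lies 20.8 kcal/mol under the calculated value.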